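`[Rh+2:2]<-1<-2<-3<-4(<-[n:5]5c(-c6[cH:4]c7ccccc7o6)cc(-c6ccc(cc6)C)c(c5OC)C#N)(<-[c-]5([c]4([c]1(C)[c]2([c]53C)C)C)C)[O:3]C(C)=[O:1]`

Across this step the ring of methyl-bearing carbons and the pyridine nitrogen N5 stay on Rh2, O3 stays on the metal too, and the methoxy, cyano and methylphenyl groups on the pyridine sit untouched. The step reads: `[Rh+2:2]<-1<-2<-3<-4(<-[n:5]5c(-c6[cH:4]c7ccccc7o6)cc(-c6ccc(cc6)C)c(c5OC)C#N)(<-[c-]5([c]4([c]1(C)[c]2([c]53C)C)C)C)[O:3]C(C)=[O:1]>>[Rh+2:2]<-1<-2<-3<-45(<-[n:5]6c(c(C#N)c(cc6-c6oc7c([c:4]56)cccc7)-c5ccc(C)cc5)OC)(<-[c-]5([c]1([c]4([c]3([c]52C)C)C)C)C)<-[O:3]=C([OH:1])C`

What happens here is a carbon-hydrogen cleavage at rhodium in which a bound carboxylate takes the hydrogen. By the drawing, Rh2-C4 and H4-O1 form, and C4-H4 breaks. A neural network potential named OrbMol v2 gave energies and coordinates. The ligands on Rh2 at the start include pentamethylcyclopentadienyl and acetate. The acetate holds Rh2 through O3 alone, with O1 free, and N5 completes the set on the metal. It is not drawn, but at the start C4 is in contact with Rh2. Opening the carboxylate chelate comes before this step and is not in the barrier. The complex bears a single positive charge in all, and the counterion was left out.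

The forecaster had the drawing, the kind of step and a note on the starting form, and no number. It took the start for a pre-organised, side-on complex, with the cationic metal already near C4, N5 anchoring the benzofuran and O1 pointing towards H4, and it judged much of the cost of approach already paid. It pictured an internal proton shuttle with an early to central saddle point, helped by the electron-rich carbon C4 and slightly by the cyano group, which weakened the pyridine as a donor and kept the metal electrophilic. Against this it set the methoxy group crowding the ring on rhodium and a metallacycle that had to tighten around a wide bite, and it settled on a low barrier. For the product it counted on a strong bond from rhodium to the aryl carbon and on neutral acetic acid staying bound through O3, and it called the step modestly downhill. At the saddle point it placed Rh2-C4 almost formed and C4-H4 well stretched.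

OrbMol v2 was fitted to ωB97M-V/def2-TZVPD, and a small network taught at this level on similar steps corrected its electronic energies. The electronic energies contain no zero-point energy, and a hydrogen moves in this step. Numbers mean gas-phase electronic energy, measured from the first minimum. The computation finds a climb of 10.8 kcal/mol to the saddle point. The barrier comes from a single starting conformer. For the barrier the forecast came to 10.0 kcal/mol, 0.8 kcal/mol too low. Counted from the start, the final form is 2.0 kcal/mol lower, and that form faces a return barrier of 12.8 kcal/mol. The guess of -6.0 kcal/mol for end minus start proved 4.0 kcal/mol too low.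

The shuttle itself appears in the distances. In the reactant form Rh2-C4 is 2.58 Å, at the transition state 2.23 Å, in the product form 2.05 Å. The guess for Rh2-C4 in the transition state, 2.17 Å, lay 0.06 Å too short. C4-H4 is 1.08 Å in the reactant form and 1.34 Å at the transition state. On C4-H4 at the transition state the forecaster gave 1.33 Å, which is 0.01 Å too short. At the saddle point H4-O1 is 1.29 Å, in the product form 0.99 Å. The angle C4-H4-O1 measures 171° in the transition structure, and the angle O3-Rh2-C4 measures 98° in the transition state. In the reactant form Rh2-O3 is 2.06 Å, at the transition state 2.11 Å, in the product form 2.18 Å. Rh2-N5 stays at 2.14 Å throughout, and at the transition state the angle N5-Rh2-C4 is 78°, in the product form 78°.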